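A: How far does the barrier of this step differ from one level of theory to the next?

B: Let us begin with the step as drawn: `[H]/N=[C:7](\[O:8]C)[C:2](C)(C)/[C:9](C)=N\[H]>>C[C:2](C)=[C:7]=N.[H]/N=[C:9](/C)[O:8]C`. In the reactant, C2 carries two methyl groups and is bonded to both C7 and C9. C7 carries a methoxy group through O8, along with a double bond to a nitrogen that bears a hydrogen. C9 carries a methyl group and a double bond to a second such nitrogen. On the right of the arrow, O8 stands on C9, and two separate molecules have appeared. So C9-O8 forms, C2-C9 breaks, C7-O8 breaks, and C2-C7 rises to a double bond. At the saddle point, the reacting atoms form a ring of four atoms.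

That saddle point and the minima on both sides were optimised at B3LYP-D3(BJ)/def2-SVP in the gas phase, and each other level in this answer is a single point on those geometries. Three questions are open. How high is the barrier at the level of the geometry? How large is the reaction energy there? And what does each other level give for these two quantities?

What follows is electronic energy at B3LYP-D3(BJ)/def2-SVP in the gas phase wherever nothing else is named, with each barrier counted from the minimum at the reactant end of the path. The path from the reactant to this saddle point costs a barrier in electronic energy above the minimum at the reactant end of the path at B3LYP-D3(BJ)/def2-SVP in the gas phase that comes to 75.0 kcal/mol. The step as a whole comes with a reaction energy of 17.6 kcal/mol in electronic energy between the minima at the two ends of the path at B3LYP-D3(BJ)/def2-SVP in the gas phase.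

Stay next with the basis set of the geometry's own level. A single point there yields a barrier in electronic energy above the minimum at the reactant end of the path at B3LYP/def2-SVP//B3LYP-D3(BJ)/def2-SVP in the gas phase that comes to 73.9 kcal/mol. Alongside that stands a reaction energy of 14.5 kcal/mol in electronic energy between the minima at the two ends of the path at B3LYP/def2-SVP//B3LYP-D3(BJ)/def2-SVP in the gas phase. In electronic energy in the gas phase, the change from B3LYP-D3(BJ)/def2-SVP to B3LYP/def2-SVP//B3LYP-D3(BJ)/def2-SVP lowers the barrier, counted from the minimum at the reactant end of the path, by 1.1 kcal/mol.

Two levels remain, and their names show a basis set shared by both and different from the one so far. The first of these single points yields a barrier in electronic energy above the minimum at the reactant end of the path at M06-2X/def2-TZVP//B3LYP-D3(BJ)/def2-SVP in the gas phase that comes to 79.9 kcal/mol. Beside that stands a reaction energy of 17.1 kcal/mol in electronic energy between the minima at the two ends of the path at M06-2X/def2-TZVP//B3LYP-D3(BJ)/def2-SVP in the gas phase. In electronic energy in the gas phase, the change from B3LYP-D3(BJ)/def2-SVP to M06-2X/def2-TZVP//B3LYP-D3(BJ)/def2-SVP raises the barrier, counted from the minimum at the reactant end of the path, by 4.9 kcal/mol.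

The second single point, on the same geometries, delivers a barrier in electronic energy above the minimum at the reactant end of the path at ωB97M-V/def2-TZVP//B3LYP-D3(BJ)/def2-SVP in the gas phase that comes to 79.0 kcal/mol. With it goes a reaction energy of 19.0 kcal/mol in electronic energy between the minima at the two ends of the path at ωB97M-V/def2-TZVP//B3LYP-D3(BJ)/def2-SVP in the gas phase. In electronic energy in the gas phase, the change from B3LYP-D3(BJ)/def2-SVP to ωB97M-V/def2-TZVP//B3LYP-D3(BJ)/def2-SVP raises the barrier, counted from the minimum at the reactant end of the path, by 4.0 kcal/mol.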